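`CC(=O)/[CH:7]=[CH:8]/[CH:3]=[CH2:1].C1COC([CH:9]=[O:5])O1`

Which groups sit on the reacting atoms? C7 carries the acetyl group and begins the conjugated chain C7, C8, C3, C1, and C1 is a methylene end. C9 is an aldehyde carbon, double-bonded to O5, and it carries the dioxolane ring. The reaction as drawn is `CC(=O)/[CH:7]=[CH:8]/[CH:3]=[CH2:1].C1COC([CH:9]=[O:5])O1>>CC(=O)[C@H:7]1[CH:8]=[CH:3][CH2:1][O:5][C@@H:9]1C1OCCO1`.

The step drawn here, read from left to right, is a hetero-Diels-Alder reaction of a diene with a heterodienophile.

Two bonds form, C7-C9 and C1-O5, and the product has a six-membered ring. C9-O5 drops to a single bond, C7-C8 drops to a single bond, C3-C1 drops to a single bond, and C8-C3 rises to a double bond. The transition state is exo, with the acetyl carbonyl group s-cis to the C7-C8 double bond.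

How high should the climb be? The forecaster reasoned that the acetyl group deactivated the diene. It thought the polarised carbon-oxygen pi bond of the aldehyde a poor partner as well. The forecaster argued that no acid was there to activate the aldehyde oxygen. The two partners should be poorly matched, and the transition state should be high in energy.

And how much should the step release? The forecaster reasoned that trading two pi bonds for two sigma bonds gave a net gain. It expected a gain smaller than with an all-carbon partner, and it thought the acetyl group would lose its conjugation with the diene. A moderately exothermic step was expected.

What follows is electronic energy at ωB97M-V/def2-TZVP on geometries from B3LYP-D3(BJ)/def2-SVP in the gas phase, with each barrier counted from the separated molecules, wherever nothing else is named. The calculation finds a 22.9 kcal/mol barrier above the separated molecules, in electronic energy at ωB97M-V/def2-TZVP//B3LYP-D3(BJ)/def2-SVP in the gas phase. The blind forecast of 27.0 kcal/mol for the barrier in electronic energy above the separated molecules at ωB97M-V/def2-TZVP//B3LYP-D3(BJ)/def2-SVP in the gas phase turned out 4.1 kcal/mol too high.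

What does the same saddle point come to in other kinds of energy? Zero-point energy comes first, giving a 25.1 kcal/mol barrier above the separated molecules, in electronic energy with zero-point energy at ωB97M-V/def2-TZVP//B3LYP-D3(BJ)/def2-SVP in the gas phase. Enthalpy then gives a 24.0 kcal/mol barrier above the separated molecules, in enthalpy at ωB97M-V/def2-TZVP//B3LYP-D3(BJ)/def2-SVP in the gas phase.

The free energy of activation is the difference in Gibbs free energy between the saddle point and the separated molecules, the quantity that enters the rate of a step at a given temperature and standard state. Here the computed value is a 39.0 kcal/mol barrier above the separated molecules, in free energy (harmonic, 1 atm) at ωB97M-V/def2-TZVP//B3LYP-D3(BJ)/def2-SVP in the gas phase. The treatment of the low modes brings a 39.6 kcal/mol barrier above the separated molecules, in free energy (low modes after Grimme, 1 atm) at ωB97M-V/def2-TZVP//B3LYP-D3(BJ)/def2-SVP in the gas phase. The standard state comes last, with a 37.1 kcal/mol barrier above the separated molecules, in free energy (harmonic, 1 M) at ωB97M-V/def2-TZVP//B3LYP-D3(BJ)/def2-SVP in the gas phase and a 37.7 kcal/mol barrier above the separated molecules, in free energy (low modes after Grimme, 1 M) at ωB97M-V/def2-TZVP//B3LYP-D3(BJ)/def2-SVP in the gas phase.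

Where does the step lead? The path has a reaction energy that comes to -24.2 kcal/mol between the minima at the two ends of the path, in electronic energy at ωB97M-V/def2-TZVP//B3LYP-D3(BJ)/def2-SVP in the gas phase. The geometry method has a reaction energy that comes to -20.0 kcal/mol between the minima at the two ends of the path, in electronic energy at B3LYP-D3(BJ)/def2-SVP in the gas phase. The step shows a reaction energy that comes to -29.5 kcal/mol between the separate, relaxed molecules of the two sides, in electronic energy at ωB97M-V/def2-TZVP//B3LYP-D3(BJ)/def2-SVP in the gas phase. The blind forecast of -13.0 kcal/mol for the reaction energy in electronic energy between the separate, relaxed molecules of the two sides at ωB97M-V/def2-TZVP//B3LYP-D3(BJ)/def2-SVP in the gas phase turned out 16.5 kcal/mol too high.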